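Notes to self, structures first. In `CCO[C:5]1=[CH:4][C:8](C)(C)[S:1][CH:9]=[CH:6]1`, C8 carries two methyl groups and is bonded to S1 and C4, and C5 carries the ethoxy group. C5 is doubly bonded to C4, C6 is doubly bonded to C9, and C9 is bonded to S1. The ring in this structure has six members. C4, C6 and C9 each carry one hydrogen. The step as drawn leads to `CCO/[C:5]([CH:4]=[C:8](C)C)=[CH:6]/[CH:9]=[S:1]`, where the ethoxy group still sits on C5, the two methyl groups still sit on C8, and S1 stands at the end of the chain on C9.

As drawn, from left to right, this step is a six-electron ring opening of a 2H-thiopyran, in which the bond from sulfur to the saturated ring carbon breaks, to an open-chain thiocarbonyl compound with a cis middle double bond.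

Reading the drawing bond by bond: S1-C8 breaks. S1-C9 rises to a double bond, C8-C4 rises to a double bond and C5-C6 rises to a double bond. C4-C5 drops to a single bond and C6-C9 drops to a single bond.

The forecaster expected a single transition state in one continuous stage because nothing else would form or break. The forecaster reasoned that the thiocarbonyl group would be rather unstable and, mistakenly, that the open chain would lose the cyclic conjugation of the ring, which in fact has none because C8 is saturated. The open chain should then lie above the closed ring, so the transition state should resemble the product more than the reactant and should come late. The forecaster argued that a tertiary carbon to sulfur bond should be weak and should break easily. The two methyl groups on C8 should lower the barrier further, while building the thiocarbonyl group should raise it.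

Now the calculation. Energies are given in electronic energy at B3LYP-D3(BJ)/def2-SVP in the gas phase and a barrier is counted from the minimum at the reactant end of the path, unless something else is named. Bond orders are Wiberg bond orders in the IAO basis and charges are IAO charges.

For S1-C8, the point at 1% of the stretch of the path in which the bonds change has an electronic energy at B3LYP-D3(BJ)/def2-SVP in the gas phase of 3.9 kcal/mol above the minimum at the reactant end of the path, with 1.99 Å for S1-C8 (bond order 0.89).

Where does the transition state lie on the way? 61% of the stretch of the path in which the bonds change lies before the transition state. The blind forecast that the transition state would be late holds: judged by how far the bond change has come at the transition state, 69% (under 40% early, over 60% late), the transition state is late; the per cent of the stretch says where it lies on the way, which is another measure.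

How high is the climb? The calculation gives a barrier of 26.9 kcal/mol at ωB97M-V/def2-TZVP//B3LYP-D3(BJ)/def2-SVP in the gas phase, in electronic energy, above the minimum at the reactant end of the path. The path itself comes out with a barrier of 18.5 kcal/mol at B3LYP-D3(BJ)/def2-SVP in the gas phase, in electronic energy, above the minimum at the reactant end of the path. The blind forecast of 27.0 kcal/mol for the barrier in electronic energy above the minimum at the reactant end of the path at B3LYP-D3(BJ)/def2-SVP in the gas phase proved 8.5 kcal/mol too high.

On the shape of the path, the blind forecast that the path would run in one stage holds: the path runs in one stage.

Back to S1-C8 once more: the point at 76% of the stretch of the path in which the bonds change has an electronic energy at B3LYP-D3(BJ)/def2-SVP in the gas phase of 17.9 kcal/mol above the minimum at the reactant end of the path, with 2.74 Å for S1-C8 (bond order 0.16).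

At 76% of that stretch the path is not yet at its end: the energy there lies 4.8 kcal/mol above the minimum at the product end of the path. The step has a reaction energy of 13.1 kcal/mol at B3LYP-D3(BJ)/def2-SVP in the gas phase, in electronic energy, between the minima at the two ends of the path.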